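`[Ni:4]([CH2:2][CH2:3]c1cc(C(Nc2nc3c(s2)cc(cc3)C(O)=O)=O)[nH]c1Br)(<-[P:1](C(C)(C)C)(c1ccccc1-c1ccccc1)C(C)(C)C)[Cl:5]>>[NiH:4]<-1(<-[P:1](C(C)(C)C)(c2ccccc2-c2ccccc2)C(C)(C)C)([Cl:5])<-[CH2:2]=[CH:3]1c1c(Br)[nH]c(c1)C(Nc1sc2c(n1)ccc(c2)C(=O)O)=O`. You asked how this nickel alkyl gives up a hydrogen, and the answer starts at the far end of the drawing, with the carboxylic acid on the benzene ring of the benzothiazole. The carbon between sulfur and nitrogen in that benzothiazole carries an amide nitrogen, and the amide carbonyl sits on a pyrrole. That pyrrole bears bromine on the carbon beside its ring nitrogen, and the next ring carbon holds C3. C3 carries H3 and is bonded to C2, and C2 is bonded to Ni4, the metal. What happens here is the loss of a beta hydrogen from a nickel alkyl to the metal. In the drawing Ni4-H3 forms while C3-H3 breaks; C3 joins Ni4 as part of the bound alkene. The origin of structures and energies is the neural network potential OrbMol v2. What else sits on the metal? The ligands of Ni4 at the start include a biphenylyl di-tert-butylphosphine and chloride. The drawing omits it, but at the start H3 and C3 are already held by Ni4, an agostic contact. The complex was taken as a singlet throughout.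

The forecaster had the structures, the type of step, the method and a remark on the start, and no number. It took the start for an electron-poor nickel alkyl with the C3-H3 bond already leaning into an open site on Ni4, and it reasoned that much of the movement toward the hydride had been paid for. It reasoned too that H3 only had to slide from C3 to Ni4 while C2 and C3 turned into a side-on alkene, a short climb to a saddle point with the new hydride bond almost finished. It judged that the phosphine, with its tert-butyl groups and biaryl arm, kept the metal at low coordination, and that chloride, a weak partner opposite H3, left the new bond well placed. It credited the bromopyrrole on C3 with easing the positive charge building there and with helping the product a little through conjugation, while it counted the bulk at C3 and the modest hold of a hydride-bearing nickel centre on an alkene against the product. It expected that trading the C3-H3 bond and a carbon-metal bond for a metal hydride and a side-on alkene would prove slightly uphill, with the saddle point only a little above the product.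

Now the calculation. In the starting form C3-H3 measures 1.22 Å, and Ni4-C3 is 2.14 Å in the starting form. Where does H3 go from there? Ni4-H3 is 1.63 Å in the starting form, 1.44 Å at the top of the barrier and 1.44 Å in the final form. The forecast of 1.45 Å for Ni4-H3 in the transition state came out 0.01 Å too long. No length is given for C3-H3 at the transition state, where the method is less certain. What happens along the carbon chain? C2-C3 is 1.47 Å in the starting form, 1.39 Å at the top of the barrier and 1.35 Å in the final form. Ni4-C2 is 1.88 Å in the starting form and 2.03 Å at the top of the barrier. And the other ligands? At the top of the barrier Ni4-P1 is 2.22 Å; it is 2.33 Å in the starting form and 2.15 Å in the final form. Ni4-Cl5 is 2.19 Å in the starting form, 2.23 Å at the top of the barrier and 2.25 Å in the final form. At the top of the barrier the angle P1-Ni4-H3 comes to 78°; it is 87° in the starting form and 68° in the final form. At the start C2 stands across Ni4 from P1, at the end the former H3 from Cl5; forms with the ligands rearranged were left out. What does the step cost? OrbMol v2 approximates ωB97M-V/def2-TZVPD, and a small network trained at that level on similar steps corrected its electronic energies. The electronic energies include no zero-point energy, and a hydrogen moves in this step. Numbers mean gas-phase electronic energy, measured from the starting form. The calculation shows an activation barrier of 3.8 kcal/mol. The barrier is that of one starting conformer. Counted from the start, the final form is 2.2 kcal/mol higher. How did the forecast fare? On the barrier the forecaster named 6.0 kcal/mol, which is 2.2 kcal/mol too high. On end minus start the forecaster offered 3.0 kcal/mol, which is 0.8 kcal/mol too high. One barrier of the step, forward or back, lies near the error of the method. And what lies on either side of this step? Only this step of the cycle was calculated.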